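`C[Si](C)(C)C[C@H:2]1[CH:6]=[CH:5][CH2:4][C:9](=O)[O:8]1>>C[Si](C)(C)C/[CH:2]=[CH:6]\[CH:5]=[CH2:4].O=[C:9]=[O:8]`

`O=[C:9]1[CH2:4][CH:5]=[CH:6][C@H:2](c2ccc(C(F)(F)F)cc2)[O:8]1>>O=[C:9]=[O:8].FC(F)(F)c1ccc(/[CH:2]=[CH:6]\[CH:5]=[CH2:4])cc1`

Read from left to right, both reactions drawn here are of one class: each is a retro-hetero-Diels-Alder loss of carbon dioxide from a 3,6-dihydro-2-pyranone to a diene.

The ring and its reacting atoms are the same in both reactions. Each starting material is a six-membered cyclic ester with one carbon-carbon double bond in the ring. Going round it, C2 is joined to O8, O8 to the carbonyl carbon C9, C9 to the methylene carbon C4, C4 to C5, C5 to C6 by the double bond, and C6 back to C2. C2 is a stereocentre that bears one hydrogen and the group that differs.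

In the (trimethylsilyl)methyl member and the 4-(trifluoromethyl)phenyl member alike, two bonds break: C4-C9 and C2-O8. No bond forms between atoms that were apart. In the drawing, C5-C6 drops to a single bond, while C4-C5, C6-C2 and O8-C9 each rise to a double bond.

The one change sits on C2, an atom that loses its bond to O8. In the (trimethylsilyl)methyl member, C2 carries a methylene carbon, and that carbon carries a silicon atom with three methyl groups. In the 4-(trifluoromethyl)phenyl member, C2 carries a benzene ring directly, with a trifluoromethyl group at the ring position opposite the point of attachment.

C9, O8 and the carbonyl oxygen leave as carbon dioxide. The other product is an open-chain diene running from the methylene end at C4 to C2, which still bears its group, and the C2-C6 double bond is drawn cis.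

No lower barrier is named where the two lie within 1.0 kcal/mol; each structure is the one optimised at B3LYP-D3(BJ)/def2-SVP, whatever the level of its energy; both members' barriers are counted from the reactant at its lowest located minimum; all barriers here are electronic energies in the gas phase.

At B3LYP-D3(BJ)/def2-SVP, the (trimethylsilyl)methyl member has a barrier of 39.3 kcal/mol and the 4-(trifluoromethyl)phenyl member one of 38.0 kcal/mol: the two lie 1.3 kcal/mol apart, and the 4-(trifluoromethyl)phenyl member has the lower barrier.

For the (trimethylsilyl)methyl member the barrier at B3LYP-D3(BJ)/def2-TZVP is 36.6 kcal/mol, for the 4-(trifluoromethyl)phenyl member it is 35.0 kcal/mol, a gap of 1.6 kcal/mol with the 4-(trifluoromethyl)phenyl member as the lower.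

Set against B3LYP-D3(BJ)/def2-SVP, B3LYP-D3(BJ)/def2-TZVP moves the (trimethylsilyl)methyl member's barrier by -2.7 kcal/mol and the 4-(trifluoromethyl)phenyl member's by -3.0 kcal/mol: the gap (the 4-(trifluoromethyl)phenyl member's barrier less the (trimethylsilyl)methyl member's) goes from -1.3 kcal/mol to -1.6 kcal/mol and so moves by 0.3 kcal/mol.

For the 387 pairs counted in this class, which 306 reactions make up, a single barrier moves by a median of 3.0 kcal/mol, the gap of a pair by a median of 0.4 kcal/mol, signs left aside; eight of ten gaps stay within 0.8 kcal/mol; where the gap is called at B3LYP-D3(BJ)/def2-SVP, in 267 pairs, the order holds at B3LYP-D3(BJ)/def2-TZVP in 244, turns in none and is too close to call in 23; this pair is among those counted.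

Turning to a further pair of the class, the gap at B3LYP-D3(BJ)/def2-TZVP is usually found within 0.8 kcal/mol of the gap at B3LYP-D3(BJ)/def2-SVP; a barrier by itself moves by 3.0 kcal/mol in the median, at least twice as far as a gap (0.4 kcal/mol); none of these numbers says how accurate either level is.

Worked on this pair: a move of 0.3 kcal/mol, within the allowance of 0.8 kcal/mol; and the order stands: the lower barrier is the 4-(trifluoromethyl)phenyl member's at B3LYP-D3(BJ)/def2-SVP and at B3LYP-D3(BJ)/def2-TZVP.

How often such an estimate holds was counted on some computed cases of the class; for further cases it may hold less often.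

B3LYP-D3(BJ)/def2-TZVP puts the barriers too low: on the same geometries ωB97M-V/def2-TZVP gives 45.9 kcal/mol for the (trimethylsilyl)methyl member and 45.9 kcal/mol for the 4-(trifluoromethyl)phenyl member. By those values the two barriers are too close to rank.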